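`CC(=O)[N-:2]/[N+:9](C)=[N:5]/C(F)F.FC(F)[C:7]#[CH:6]>>CC(=O)[N:2]1[N:9](C)[N:5](C(F)F)[C:7](C(F)F)=[CH:6]1`

`CC(=O)[N-:2]/[N+:9](C)=[N:5]/C(F)F.Cl[C:7]#[CH:6]>>CC(=O)[N:2]1[N:9](C)[N:5](C(F)F)[C:7](Cl)=[CH:6]1`

One class holds both reactions shown: taken from left to right as drawn, either one is a 1,3-dipolar cycloaddition of an azimine to an alkyne.

The single change between the two reactions stands on C7: the difluoromethyl member carries a difluoromethyl group there, the chloro member a chlorine atom. On the left-hand side of each reaction stand two separate molecules. One is the same azimine in both members, an open chain of three nitrogen atoms, N2, N9 and N5, with a formal negative charge on N2 and a formal positive charge on N9; N2 bears an acetyl group, N9 a methyl group and N5 a difluoromethyl group. The other is a terminal alkyne, with C7 joined to C6 by a triple bond and a hydrogen atom on C6. On the right-hand side stands one neutral molecule, a five-membered ring of N2, N9, N5, C7 and C6. Two bonds are new in it, in both members: N5-C7 forms and N2-C6 forms. The N5-N9 double bond drops to a single bond, the C7-C6 triple bond is a double bond on the right-hand side, and the formal charges on N2 and N9 are gone. The changed group sits on C7, an atom whose bonds change, on both sides: on the left-hand side on an alkyne carbon, on the right-hand side on a ring carbon bonded to N5 and C6.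

The four reaction energies are electronic energies, computed at B3LYP-D3(BJ)/def2-SVP; the same structures, those optimised in the gas phase, are used in both media; a difference of 1.0 kcal/mol or less is too close to call; above that, the lower reaction energy is the more negative or less positive one; a reaction energy is, for both members, the difference between the separate, relaxed molecules of the two sides, left-hand side subtracted from right-hand side. In the gas phase the reaction energy of the difluoromethyl member is -74.9 kcal/mol and that of the chloro member -71.0 kcal/mol, so that the difluoromethyl member lies 3.9 kcal/mol lower. In a conductor-like polarizable continuum model of acetonitrile, -71.1 kcal/mol is computed as the reaction energy of the difluoromethyl member, -68.0 kcal/mol as that of the chloro member, so that the difluoromethyl member lies 3.1 kcal/mol lower. Run the chloro member's reaction forwards and the difluoromethyl member's backwards, on paper: the energy of that exchange is the chloro member's reaction energy less the difluoromethyl member's. The difluoromethyl member's reaction energy shifts by +3.8 kcal/mol between the gas phase and the conductor-like model of acetonitrile; the chloro member's shifts by +3.0 kcal/mol; the difference reads +3.9 kcal/mol in the gas phase and +3.1 kcal/mol in the conductor-like model of acetonitrile and so changes by 0.8 kcal/mol. In this class, where 570 pairs of 377 reactions are counted, 1.4 kcal/mol is the median size of a difference's change, 6.7 kcal/mol that of a reaction energy's shift; in eight pairs out of ten the change is 3.1 kcal/mol or less; ranking is possible in the gas phase for 447 pairs: in the conductor-like model of acetonitrile the ranking comes out the same in 399, opposite in 4, too close to call in 44; this pair was itself counted. In the case of one more pair from this class, no correction is applied: the difference in the gas phase is taken over in the conductor-like model of acetonitrile, and eight times out of ten that misses by 3.1 kcal/mol or less; the lower member stays the lower in 399 of 447 pairs that can be ranked; for a single reaction energy the median shift is 6.7 kcal/mol, two times the difference's 1.4 kcal/mol or more; agreement between the two settings is counted; the accuracy of the continuum model is a separate matter. For this pair the rule is off by 0.8 kcal/mol, a miss within the 3.1 kcal/mol that covers eight pairs in ten; in the gas phase as in the conductor-like model of acetonitrile, the lower reaction energy belongs to the difluoromethyl member.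

How often such an estimate holds was counted on some computed cases of the class; for further cases it may hold less often.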